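`CC(C[CH:4](C)O)[C:12](=O)[CH3:3]>>CC1C[C:4](C)(O)[C:12]1=O.[CH4:3]` is the first reaction of this case, and `[H]/N=[C:5]1\[CH2:9][N:8]=[C:2](C)[CH2:13]1>>C[C-:2]=[N+:8]=[CH2:9].N=[C:5]=[CH2:13]` is the second. Each drawing has a single molecule on the left and two on the right. The two reactions have no molecule in common.

The first reaction starts from `[CH3:3][C:12](=O)C(C)C[CH:4](C)O`, an open-chain hydroxy ketone with seven carbon atoms. Its carbonyl carbon C12 carries the methyl group C3 on one side and a methine carbon with a methyl branch on the other. A methylene group links that methine carbon to C4, the carbinol carbon, which bears a methyl group, the hydroxyl group and the hydrogen H4. Four bonds change. C3-C12 breaks, and the methyl group is detached from the carbonyl carbon. C4-H4 breaks, and the carbinol carbon gives up its hydrogen. C4-C12 forms between the carbinol carbon and the carbonyl carbon, and C3-H4 forms between the departing methyl group and the hydrogen. At the transition state the reacting atoms C3, H4, C4 and C12 make up a ring of four atoms. The products are `CC1C[C:4](C)(O)[C:12]1=O` and methane, `[CH4:3]`. The cyclic product holds a four-membered carbon ring. In it the carbonyl group is kept, and the carbon next to it bears both the hydroxyl group and a methyl group. The secondary alcohol of the starting material has become a tertiary one. New at the end are the ring and the molecule of methane, and the methyl ketone is gone.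

All barriers here stand at ωB97M-V/def2-TZVP on geometries from B3LYP-D3(BJ)/def2-SVP in the gas phase; each barrier is counted from the minimum at the reactant end of the path. Temperature 298.15 K; zero-point and thermal terms from a frequency calculation at B3LYP-D3(BJ)/def2-SVP. The first reaction's barrier in kcal/mol: electronic energy 97.6; with zero-point energy 92.9; enthalpy 92.9; free energy (harmonic, 1 atm) 93.7; free energy (low modes after Grimme, 1 M) 93.2.

The second reaction starts from `[H]/N=[C:5]1\[CH2:9][N:8]=[C:2](C)[CH2:13]1`, a five-membered ring with one nitrogen atom in it and a second nitrogen atom outside it. Going round the ring, C5 is joined to the methylene carbon C9, C9 to the ring nitrogen N8, and N8 by a double bond to C2. C2 is joined to the methylene carbon C13, and C13 leads back to C5. C2 carries a methyl group. C5 carries the exocyclic imine, a double bond to a nitrogen atom that bears one hydrogen. Two ring bonds are cut: C13-C2 breaks and C9-C5 breaks. The drawing shows no new bond between atoms that were apart at the start. In place of one, C13-C5 rises to a double bond and C9-N8 rises to a double bond. The ring falls into two open fragments. One is `C[C-:2]=[N+:8]=[CH2:9]`, a chain in which N8 holds double bonds to both C2 and C9, drawn with a formal positive charge on N8 and a formal negative charge on C2. The other is `N=[C:5]=[CH2:13]`, in which C5 holds double bonds to both C13 and the imine nitrogen. Every hydrogen atom stays on the atom that bore it in the ring.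

The barrier of the second reaction, kind by kind, in kcal/mol: 98.8 (electronic energy), 93.3 (with zero-point energy), 94.6 (enthalpy), 91.4 (free energy, harmonic, 1 atm), 91.9 (free energy, low modes after Grimme, 1 M). A move of the standard state from 1 atm to 1 M changes neither free-energy barrier: one species goes in and one saddle point comes out in each reaction. Apart from the standard state, the last step moves the first reaction's barrier by -0.5 and the second's by +0.5 kcal/mol: the low modes' treatment after Grimme.

Set side by side, the drawings show likenesses and differences. In each, two bonds break and one molecule ends as two. The hydroxy ketone also makes two new bonds, closes a ring and expels a saturated hydrocarbon. The cyclic imine makes no new bond, opens its ring and leaves two cumulated chains, one of them drawn with formal charges. The heteroatoms are oxygen in one case and nitrogen in the other, and the two starting structures differ in size. Read by which atoms take part and by what comes out, one or more of the bonds that form or break in the first reaction end at a hydrogen atom, in the second reaction none does; both start from one molecule and end as more than one.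

Between the expulsion of methane from the hydroxy ketone and the cleavage of the five-membered ring, in electronic energy the second reaction's barrier is the higher by 1.2 kcal/mol; in free energy (low modes after Grimme, 1 M) the first reaction's is, by 1.3 kcal/mol: the order has turned round. For the ring cleavage and the hydrogen shift in turn, the calculation finds that zero-point energy shifts the second reaction's barrier by -5.5 and the first reaction's by -4.7 kcal/mol; 0.8 kcal/mol lies between the two steps, and the lower one is the second reaction's. H4 is bound to C4 at the start and to C3 at the end: C4-H4 breaks and C3-H4 forms. Counted for the starting structures and for the saddle points, the first reaction has fourteen modes above 2,500 cm-1 in the reactant and thirteen at the saddle point; the second has eight and eight; in both the first count equals the number of bonds to hydrogen atoms. With the hydrogen transfer on one side and the two carbon-carbon cleavages on the other, the modes above 2,500 cm-1 move the first reaction's barrier by -4.1 and the second's by +0.8 kcal/mol: the first reaction's part is the lower by 4.9 kcal/mol; all other modes together move the first's by -0.6 and the second's by -6.3 kcal/mol. Hydrogen is among the reacting atoms of the hydroxy ketone alone, and, against the run of pairs of this kind, of which 78 in 100 show it, the reaction with a hydrogen among the atoms whose bonds form or break does not have the lower zero-point step. Each case can also be set beside its own kin: among the 830 reactions from one molecule, where a hydrogen goes from carbon to carbon, the zero-point step has a median of -3.7 and its first and last tenth at -5.2 and -2.7 kcal/mol: the first reaction's, -4.7 kcal/mol, lies between these two tenths. On the side of the ring cleavage, among the 5,257 reactions from one molecule with no hydrogen among the atoms whose bonds form or break the zero-point step has a median of -1.9 and its first and last tenth at -3.3 and -0.8 kcal/mol: the second reaction's, -5.5 kcal/mol, lies below the first.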